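The ring of atoms in which the bonds change takes shape in this step: `C/[N:8]=[N+:2](\C)[N-:6]C(=O)C(F)(F)F.COC(=O)O[CH:9]=[CH2:7]>>COC(=O)O[C@@H:9]1[N:6](C(=O)C(F)(F)F)[N:2](C)[N:8](C)[CH2:7]1`. As drawn, from left to right, this step is a 1,3-dipolar cycloaddition of an azimine to an alkene. The azimine is an open chain of three nitrogen atoms, with N8 at one end, N2 in the middle and N6 at the other end. The drawing places a double bond between N8 and N2, the formal positive charge on N2 and the formal negative charge on N6. A methyl group stands on N8 and another on N2, and N6 carries a trifluoroacetyl group. The alkene is methyl vinyl carbonate: its double bond joins C7, a methylene end, to C9, and C9 bears the methoxycarbonyloxy group through an oxygen atom. The product is a single molecule, a triazolidine, with a saturated ring of five atoms. Two bonds form, N8-C7 and N6-C9. The nitrogen bearing the trifluoroacetyl group thereby stands next to the carbon bearing the methoxycarbonyloxy group, and the methyl-bearing N8 stands next to the methylene carbon. N8-N2 drops to a single bond, and C7-C9 drops to a single bond. Both formal charges are absent from the product as drawn, and C9 is a stereocentre there, drawn with one defined configuration. The transition state of the step is the exo form, with the methoxycarbonyloxy group as the reference group. The two reaction energies told here are taken between the separate, relaxed molecules of the two sides, as the product side's energy less the reactant side's; the class is one in which two molecules become one; a single level serves throughout, B3LYP-D3(BJ)/def2-SVP in the gas phase, for geometries and harmonic frequencies too. In electronic energy the reaction energy is -46.9 kcal/mol, with zero-point energy -42.4 kcal/mol: this step's correction comes to +4.5 kcal/mol. The correction is a change in zero-point energy, the energy that every vibration keeps even at absolute zero: two molecules end as one, so free motion has turned into further vibrations, and the product side holds more zero-point energy. Over 22,029 computed steps of every class in which two molecules become one (up to 28 non-hydrogen atoms), the corrections centre on a median of +4.5 kcal/mol, with four in five between +3.4 kcal/mol and +5.6 kcal/mol; so a step of no known class is estimated by its electronic reaction energy plus 4.5 kcal/mol, with 1.1 kcal/mol as the margin. That margin comes from the classes counted, most of them cycloadditions, and holds less often outside them. Within the class, over 232 counted steps, the correction has its median at +4.6 kcal/mol; +4.2 kcal/mol to +5.1 kcal/mol holds four of five; the step told here stands inside that range. To estimate the reaction energy with zero-point energy of a further step of this class, add 4.6 kcal/mol to its electronic reaction energy and allow 0.5 kcal/mol (how far that range reaches from its median); it is the correction's spread that the margin measures: how accurate the reaction energy is at this level is another matter. On this step the rule by the count of molecules gives -42.4 kcal/mol, which is the computed value to the tenth. With the class's median instead, -46.9 kcal/mol plus 4.6 kcal/mol makes -42.3 kcal/mol, 0.1 kcal/mol away from the computed -42.4 kcal/mol, inside the class's margin of 0.5 kcal/mol; the nearer estimate is the coarser one.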